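Reading `C[C@H:4]1[CH:5]=[C:3](c2ncco2)[CH2:8][S:2]1(=O)=O>>C/[CH:4]=[CH:5]\[C:3](c1ncco1)=[CH2:8].O=[S:2]=O`, I start at the two carbons on sulfur: C4 carries a methyl group and one hydrogen and is a stereocentre, C8 is an unsubstituted methylene, and S2 between them holds two oxygens. Next door to C8 stands C3, which carries an oxazole ring, joined through the ring carbon between nitrogen and oxygen. Next door to C4 stands C5, with one hydrogen. C5 and C3 share a carbon-carbon double bond. The starting material is a cyclic sulfone with a five-membered ring. In the reaction C4-S2 breaks and C8-S2 breaks, the ring opens, and S2 leaves with both its oxygens as sulfur dioxide. C4-C5 rises to a double bond, C3-C8 rises to a double bond, and C5-C3 drops to a single bond. The organic product is an open-chain diene, in which C4 is a double-bond carbon bearing the methyl group, C8 is a terminal methylene, and the double bond at C4 is drawn in the Z form. This reaction's class has a card (the numbers of one class's reactions, counted together), which rests on 35 reactions of our own computing; each is, as drawn, a cheletropic loss of sulfur dioxide from a 3-sulfolene to a diene; without exception they start from a 3-sulfolene with a methyl group on a saturated ring carbon and a group on a double-bond carbon; of each the card counts the path that forms the new stereogenic double bond in the (Z) form. From one of the card's reactions to the next the group on the double-bond carbon farther from the methyl group changes; nothing else that is drawn differs among them. Electronic energies throughout, at ωB97M-V/def2-TZVP//B3LYP-D3(BJ)/def2-SVP in the gas phase; barriers are measured from the minimum at the reactant end of the path. With 37.7 kcal/mol as their median, eight of ten of the card's barriers fall between 36.5 kcal/mol and 39.0 kcal/mol. The card checks itself: one member is left out and estimated by the median of the rest, and so each in turn; the mean miss is 0.9 kcal/mol, and 94% of the members are met within two kcal/mol. For this reaction the estimate, the median of the other members, is 37.7 kcal/mol. Computed, this reaction's barrier comes to 37.6 kcal/mol. The range of eight in ten of the card's barriers has this one inside it. By 0.1 kcal/mol the estimate is too high: a miss smaller than the card's mean error, 0.9 kcal/mol. The card tells the two breaking bonds by their length: in each of its reactions the shorter one and the longer one; at the saddle point, eight of ten of the card's reactions show the shorter breaking bond (C8-S2 here) at 2.16 Å to 2.30 Å; estimate 2.24 Å, calculation 2.19 Å; eight of ten of the card's reactions show the longer breaking bond (C4-S2 here) at 2.42 Å to 2.52 Å; estimate 2.46 Å, calculation 2.51 Å.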